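`c1ccc([C:7]#[N+:3][N-:6][C:2](C2OCCO2)=[CH2:8])cc1`

A phenyl ring sits on C7 and a dioxolane ring on C2 in the reaction `c1ccc([C:7]#[N+:3][N-:6][C:2](C2OCCO2)=[CH2:8])cc1>>c1ccc([C:7]2=[N:3][N:6]=[C:2](C3OCCO3)[CH2:8]2)cc1`. The step drawn here, read from left to right, is a 1,5-electrocyclisation of an N-vinyl nitrile imine.

Read along the reactant, the reacting atoms form an open chain of five: C7, N3, N6, C2 and C8. C7 carries the phenyl ring and a triple bond to N3, and it bears no hydrogen. N3 bears the formal positive charge and N6 the formal negative charge; neither nitrogen carries a hydrogen or any substituent beyond its neighbours in the chain. C2 is the inner carbon of the vinyl group: it is bonded to N6, to the dioxolane ring, and by a double bond to C8. C8 is the terminal methylene end, with two hydrogens and no other group. The dioxolane is a five-membered ring of three carbons and two oxygens. It is attached through the carbon between its two oxygens, and that carbon carries one hydrogen; the two remaining ring carbons are methylene groups.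

The two ends of the chain are C7 and C8. C7-C8 forms, and it is the only new connection between atoms in the step. The double bond C2-C8 drops to a single bond. N6-C2 rises to a double bond. C7-N3, a triple bond as drawn in the reactant, is a double bond in the product. No bond breaks outright, and no hydrogen moves. The product is a new five-membered ring of three carbons and two nitrogens, and it carries no formal charges. In that ring C7 bears the phenyl ring, C2 the dioxolane ring, and C8 its two hydrogens.

Both barriers count from the reactant at its lowest located minimum, at B3LYP-D3(BJ)/def2-SVP, with geometries and harmonic frequencies of that level, as an ideal gas at 298.15 K and 1 atm; in this class one molecule passes through the saddle point. A Gibbs free energy of activation adds to the electronic barrier the changes in zero-point energy, thermal enthalpy and, times minus the temperature, entropy. This reaction's barrier: 18.5 kcal/mol in electronic energy, 18.8 kcal/mol in free energy; the correction is +0.3 kcal/mol. By itself the entropy term is +1.5 kcal/mol: on one molecule's way to the saddle point, translation and nearly all rotation stay as they were. 99 reactions counted for the class: a median correction of +0.7 kcal/mol, four in five between -0.1 kcal/mol and +1.2 kcal/mol; here it lies inside that range. Adding 0.7 kcal/mol to the electronic barrier of each of these reactions gave the one in free energy to within 0.8 kcal/mol in at least four cases in five: the margin to keep. For this reaction the sum is 19.2 kcal/mol, the computed barrier 18.8 kcal/mol: a gap of 0.4 kcal/mol, inside the margin.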